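`C[CH:5]([C-:6]=[NH2+:8])/[C:4](N)=C\N`

The job in this step is to form C4-C6 and to break C4-C5. Written out with its labels, the change is `C[CH:5]([C-:6]=[NH2+:8])/[C:4](N)=C\N>>C/[CH:5]=[C:6](\[C:4](N)=C/N)[NH2:8]`. In the starting material `C[CH:5]([C-:6]=[NH2+:8])/[C:4](N)=C\N`, C5 carries a methyl group, the alkenyl carbon C4 and the carbon C6, which is drawn with a negative charge and a double bond to the positively charged nitrogen N8. In the product `C/[CH:5]=[C:6](\[C:4](N)=C/N)[NH2:8]`, C4 is attached to C6, and both formal charges are gone. So the whole diamino-alkenyl group moves from one carbon to its neighbour. Alongside that shift, C6-N8 drops to a single bond, leaving a plain amino group on C6. C6-C5 rises to a double bond, and the product is a diene with three amino groups.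

At the saddle point C4, C5 and C6 make up a three-membered ring of reacting atoms, and the changing bond to N8 lies outside that ring.

Two things are open for anyone who wants to use this step. How high is the climb to that three-membered arrangement? How does the answer depend on the level chosen for the energy, when the structures stay as they were optimised?

A word on bookkeeping comes in at this point: energies are given in electronic energy at B3LYP-D3(BJ)/def2-SVP in the gas phase, unless something else is named, and a barrier is counted from the minimum at the reactant end of the path. For the migration the calculation gives a barrier of 29.4 kcal/mol in electronic energy above the minimum at the reactant end of the path at B3LYP-D3(BJ)/def2-SVP in the gas phase. The removal of the two formal charges goes with a -35.4 kcal/mol reaction energy in electronic energy between the minima at the two ends of the path at B3LYP-D3(BJ)/def2-SVP in the gas phase.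

Now the other levels, each as a single point on the same set of optimised structures. With the dispersion term left out, going from B3LYP-D3(BJ)/def2-SVP to B3LYP/def2-SVP//B3LYP-D3(BJ)/def2-SVP, in electronic energy in the gas phase, moves the barrier, counted from the minimum at the reactant end of the path, by 0.2 kcal/mol, which counts as about the same. The energy change of the step then comes out as a -34.7 kcal/mol reaction energy in electronic energy between the minima at the two ends of the path at B3LYP/def2-SVP//B3LYP-D3(BJ)/def2-SVP in the gas phase.

Next comes a different functional with a triple-zeta basis set, where going from B3LYP-D3(BJ)/def2-SVP to M06-2X/def2-TZVP//B3LYP-D3(BJ)/def2-SVP, in electronic energy in the gas phase, moves the barrier, counted from the minimum at the reactant end of the path, by 0.9 kcal/mol, which counts as about the same. For the step as a whole this single point yields a -35.9 kcal/mol reaction energy in electronic energy between the minima at the two ends of the path at M06-2X/def2-TZVP//B3LYP-D3(BJ)/def2-SVP in the gas phase.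

One level remains, again with the triple-zeta basis set, and here going from B3LYP-D3(BJ)/def2-SVP to ωB97M-V/def2-TZVP//B3LYP-D3(BJ)/def2-SVP, in electronic energy in the gas phase, raises the barrier, counted from the minimum at the reactant end of the path, by 2.7 kcal/mol. Its value for the energy change is a -33.3 kcal/mol reaction energy in electronic energy between the minima at the two ends of the path at ωB97M-V/def2-TZVP//B3LYP-D3(BJ)/def2-SVP in the gas phase.

Set side by side for the shift of C4 to C6, with the saddle point and the minima on both sides kept as optimised at B3LYP-D3(BJ)/def2-SVP, the barrier in electronic energy above the minimum at the reactant end of the path in the gas phase comes to 29.4 kcal/mol at B3LYP-D3(BJ)/def2-SVP, 29.5 kcal/mol at B3LYP/def2-SVP, 30.2 kcal/mol at M06-2X/def2-TZVP and 32.0 kcal/mol at ωB97M-V/def2-TZVP.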